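How high is the barrier of this step, and how far does the number differ from one level to the next?

Look at the drawing to begin with: `CO[c:9]1o[cH:7][cH:4][cH:1]1.CC(=O)OC[CH:3]=[O:5]>>CO[C@@:9]12O[C@@H:7]([CH:4]=[CH:1]1)[C@@H:3](COC(C)=O)[O:5]2`. In the five-membered furan ring, C9 carries the methoxy group and stands next to the ring oxygen. C7 stands on the other side of that oxygen and carries a hydrogen. In the second molecule, C3 is the aldehyde carbon, double-bonded to O5, and it carries the acetoxymethyl group.

Two bonds form, C7-C3 and C9-O5. In the product, C4-C1 rises to a double bond. C7-C4 drops to a single bond, C1-C9 drops to a single bond, and C3-O5 drops to a single bond.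

As drawn, from left to right, this step is a hetero-Diels-Alder reaction of a diene with a heterodienophile.

The saddle point, endo in shape with a ring of six reacting atoms, was optimised at B3LYP-D3(BJ)/def2-SVP, and the minima on both sides were optimised there too. What is the height of that saddle point, what is the energy between the two sides, and how far do these numbers differ at the other levels?

The setting, unless another is named: electronic energy, B3LYP-D3(BJ)/def2-SVP, the gas phase, with a barrier measured from the separated molecules.

For the climb to the saddle point, the calculation finds a barrier of 8.8 kcal/mol in electronic energy above the separated molecules at B3LYP-D3(BJ)/def2-SVP in the gas phase. The whole step comes with a -4.7 kcal/mol reaction energy in electronic energy between the separate, relaxed molecules of the two sides at B3LYP-D3(BJ)/def2-SVP in the gas phase.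

Now the single points, each taken on those optimised structures. The first one yields a barrier of 11.8 kcal/mol in electronic energy above the separated molecules at M06-2X/6-311+G(d,p)//B3LYP-D3(BJ)/def2-SVP in the gas phase. For the two sides it yields a -8.2 kcal/mol reaction energy in electronic energy between the separate, relaxed molecules of the two sides at M06-2X/6-311+G(d,p)//B3LYP-D3(BJ)/def2-SVP in the gas phase. Going from B3LYP-D3(BJ)/def2-SVP to M06-2X/6-311+G(d,p)//B3LYP-D3(BJ)/def2-SVP, in electronic energy in the gas phase, raises the barrier, counted from the separated molecules, by 3.0 kcal/mol.

Next comes a change of basis set, which yields a barrier of 13.7 kcal/mol in electronic energy above the separated molecules at M06-2X/def2-TZVP//B3LYP-D3(BJ)/def2-SVP in the gas phase. The two sides there are separated by a -6.3 kcal/mol reaction energy in electronic energy between the separate, relaxed molecules of the two sides at M06-2X/def2-TZVP//B3LYP-D3(BJ)/def2-SVP in the gas phase. Going from B3LYP-D3(BJ)/def2-SVP to M06-2X/def2-TZVP//B3LYP-D3(BJ)/def2-SVP, in electronic energy in the gas phase, raises the barrier, counted from the separated molecules, by 4.9 kcal/mol.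

Then comes a change of functional on that basis set, which yields a barrier of 12.0 kcal/mol in electronic energy above the separated molecules at ωB97M-V/def2-TZVP//B3LYP-D3(BJ)/def2-SVP in the gas phase. For the whole step this single point brings a -8.5 kcal/mol reaction energy in electronic energy between the separate, relaxed molecules of the two sides at ωB97M-V/def2-TZVP//B3LYP-D3(BJ)/def2-SVP in the gas phase. Going from B3LYP-D3(BJ)/def2-SVP to ωB97M-V/def2-TZVP//B3LYP-D3(BJ)/def2-SVP, in electronic energy in the gas phase, raises the barrier, counted from the separated molecules, by 3.2 kcal/mol.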